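A forecaster working blind had the structures, the bonds that change, the level and the medium before it, and none of the numbers of the calculation. The reaction as drawn is `C(OCc1ccccc1)[C@@H](O)C[N:3](CCC[CH2:2][Br:4])Cc1sccc1>>C(c1ccccc1)OC[C@H](C[N+:3]1(Cc2cccs2)[CH2:2]CCC1)O.[Br-:4]`. The step is a ring closure in which an amine drives out bromide from its own chain. In the reactant a four-carbon chain runs from N3 to C2, and C2 carries Br4. N3 also bears a thienylmethyl group and a chain with a hydroxyl group and a benzyl ether. Two bonds change: N3-C2 forms and C2-Br4 breaks. One product holds a five-membered ring with a positively charged nitrogen, and the other product is bromide.

The forecaster pictured the lone pair of N3 attacking C2 from the back. A neutral molecule would become an ion pair in the gas phase, so the transition state should carry a great deal of charge separation. The forecaster argued that this separation would raise the barrier. It also reasoned that the transition state would be late, with the leaving group well out and the new bond largely formed. Several features should work the other way: an electron-rich tertiary amine nitrogen, bromide as a good leaving group and a primary carbon at C2. The forecaster judged that the tether would spare the cost of approach. The tether should also bend nitrogen, carbon and bromine a little away from a line. The forecaster concluded with a figure for the barrier and a length for each changing bond.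

Both geometries and energies rest on a neural network potential, OrbMol v2. Values are gas-phase electronic energy, measured from the minimum at the start of the path. The calculation returns a 24.8 kcal/mol barrier, and the blind guess of 23.0 kcal/mol for the barrier ended up 1.8 kcal/mol too low. The step as a whole has a reaction energy of 6.6 kcal/mol, between the two end minima, where the products lie together as an ion pair. The breaking bond shows a C2-Br4 separation of 1.96 Å at the path's reactant end and a C2-Br4 distance of 2.51 Å at the saddle point. The forecast of 2.55 Å for C2-Br4 proved 0.04 Å too long. The bond orders are Wiberg's, from GFN2-xTB. The same bond carries a C2-Br4 bond order of 0.54 at the transition state. The forming bond carries an N3-C2 bond order of 0.33. For this bond the optimised structures have N3-C2 of length 1.54 Å at the path's end and an N3-C2 distance of 2.04 Å in the transition structure. The forecast of 2.08 Å for N3-C2 came out 0.04 Å too long. The barrier rests on a single initial conformer. The potential aims to copy ωB97M-V with def2-TZVPD. The uphill reaction energy belongs to the gas phase. A polar solvent stabilises the ammonium and bromide ions, and there such a ring closure runs downhill.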